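In `[CH2:2]=[N+:3]=[N-:7].CCOC(=O)C[C:6]#[CH:5]>>CCOC(=O)C[C:6]1=[CH:5][N:7]=[N:3][CH2:2]1` the bonds that have to be made are C2-C6 and N7-C5, and none has to be broken outright. The step drawn here, read from left to right, is a 1,3-dipolar cycloaddition of a diazo compound to an alkyne. The left side holds two molecules. Diazomethane, `[CH2:2]=[N+:3]=[N-:7]`, is a chain of three atoms, C2, N3 and N7, drawn with the double bonds C2-N3 and N3-N7, a formal positive charge on N3 and a formal negative charge on N7. Its partner `[CH:5]#[C:6]CC(=O)OCC` is the ethyl ester of a terminal alkyne, with the triple bond between C6 and C5. C5 is the terminal alkyne carbon and bears one hydrogen; C6 bears the methylene group that links the alkyne to the ester carbonyl. C2, the carbon of the diazo group, carries two hydrogens and no other substituent. The right side is one molecule, `CCOC(=O)C[C:6]1=[CH:5][N:7]=[N:3][CH2:2]1`, with a ring of five atoms in the sequence C2, N3, N7, C5, C6. The orientation as drawn places the diazo carbon on the substituted alkyne carbon and the terminal nitrogen on the alkyne carbon that bears the hydrogen. C2-N3 drops to a single bond, and C6-C5, triple on the left, is a double bond on the right. The formal charges on N3 and N7 are absent from the product, which is drawn neutral at every atom. The class is one in which two molecules become one; everything here is at B3LYP-D3(BJ)/def2-SVP in the gas phase, the geometries and harmonic frequencies too; the two reaction energies told here are taken between the separate, relaxed molecules of the two sides, as the product side's energy less the reactant side's. In electronic energy the reaction energy is -57.0 kcal/mol, with zero-point energy -51.3 kcal/mol: this step's correction comes to +5.7 kcal/mol. Every vibration keeps some energy even at absolute zero, its zero-point energy; two molecules end as one, so free motion has turned into further vibrations, and the product side holds more zero-point energy. Over all 22,029 computed steps in which two molecules become one, whatever their class, none larger than 28 non-hydrogen atoms, around a median of +4.5 kcal/mol, four in five of the corrections lie from +3.4 kcal/mol to +5.6 kcal/mol; without a class to go by, the estimate is the electronic reaction energy plus 4.5 kcal/mol, give or take 1.1 kcal/mol. That margin comes from the classes counted, most of them cycloadditions, and holds less often outside them. In this class by itself 479 steps are counted: a median correction of +4.5 kcal/mol, with four in five from +3.7 kcal/mol to +5.4 kcal/mol; this step lies over that range. The finer rule puts the reaction energy with zero-point energy of a further step of the class at its electronic reaction energy plus 4.5 kcal/mol, margin 0.9 kcal/mol, as far as that range reaches from the median; such a margin covers the correction alone and says nothing of how accurate either reaction energy is. On this step, by the count of molecules alone, -57.0 kcal/mol plus 4.5 kcal/mol gives -52.5 kcal/mol, 1.2 kcal/mol from the computed -51.3 kcal/mol: outside the count's margin of 1.1 kcal/mol. The class's rule, worked likewise: -57.0 kcal/mol plus 4.5 kcal/mol gives -52.5 kcal/mol, 1.2 kcal/mol from the computed -51.3 kcal/mol, outside the class's margin of 0.9 kcal/mol; on this step neither rule is the closer.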